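Start with what sits around the reacting atoms in `CO[C:2](=O)[CH-:6][N+:8](C)(C)[C@H:4](C)[CH:3]=[CH2:5]>>CO[C:2](=O)[C@@H:6]([CH2:5]/[CH:3]=[CH:4]\C)[N:8](C)C`. The step drawn here, read from left to right, is a [2,3]-sigmatropic rearrangement of an allylic sulfonium or ammonium ylide. C6 carries the formal negative charge, one hydrogen and the ester group through C2, and it is bonded to N8. N8 carries the formal positive charge and two methyl groups, and it is also bonded to C4. C4 is a stereocentre with a methyl group and a hydrogen, and it bears the vinyl group, in which C3 is double-bonded to the terminal methylene carbon C5. The reacting atoms make up a chain from C6 through N8, C4 and C3 to C5, and the two ends of that chain are the atoms that join. C5-C6 forms and C4-N8 breaks. C5-C3 drops to a single bond, and C3-C4 rises to a double bond. The product is a neutral tertiary amine, with N8 bearing C6 and the two methyl groups. C6 is now a stereocentre holding the ester group, N8, a hydrogen and C5. C4 sits on the new double bond, with its methyl group drawn cis to C5. The geometries come from B3LYP-D3(BJ)/def2-SVP; the barriers, electronic energies in the gas phase, count from the reactant at its lowest located minimum. +7.2 kcal/mol: by so much this step's barrier moves from B3LYP-D3(BJ)/def2-SVP, 5.1 kcal/mol, to ωB97M-V/def2-TZVP, 12.3 kcal/mol. The moves of 67 steps computed alike in its class have the median +6.1 kcal/mol; the middle eight tenths reach from +4.2 kcal/mol to +8.8 kcal/mol: this step lies inside that span. The class's median added to the barrier at B3LYP-D3(BJ)/def2-SVP estimates the barrier at ωB97M-V/def2-TZVP for a next step computed alike, 2.7 kcal/mol being the allowance: eight of ten or more of the counted steps lay inside. By themselves this step's two barriers differ by 7.2 kcal/mol; with the median added the sum reads 11.2 kcal/mol and misses by 1.1 kcal/mol: within the allowance. The 67 steps counted include this step.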